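Before any numbers, I look at what sits on the atoms that will react in `CC(C)[N-:4]/[N+:8](C)=[N:9]/C.[CH:3]#[CH:5]>>CC(C)[N:4]1[N:8](C)[N:9](C)[CH:3]=[CH:5]1`. N4 carries the isopropyl group and the formal negative charge. N8, the middle nitrogen, carries a methyl group and the formal positive charge. N9 carries the other methyl group and is drawn double to N8. The alkyne carbons C3 and C5 carry hydrogen and nothing else. Reading across the arrow, N9-C3 forms and N4-C5 forms, which closes a ring of five atoms. C3-C5 drops to a double bond, and N9-N8 drops to a single bond.

As drawn, from left to right, this step is a 1,3-dipolar cycloaddition of an azimine to an alkyne.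

The forecaster reasoned that the negative charge on N4 would have little to hold it back, so the gap to the alkyne's empty orbital should be small. That should keep the barrier low. The forecaster judged the bare alkyne a poor partner. The forecaster reasoned that the groups on N4, N8 and N9 would push the barrier up a little. It expected some conjugation across the three nitrogens to be given up on the way. For the overall energy, the forecaster reasoned that two new carbon-nitrogen sigma bonds would outweigh the two pi bonds lost. It expected the separated charges to be discharged as well. Repulsion between three neighbouring nitrogen lone pairs should cost something, and the step should still run strongly downhill.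

Now the numbers: what follows is electronic energy at ωB97M-V/def2-TZVP on geometries from B3LYP-D3(BJ)/def2-SVP in the gas phase wherever nothing else is named, with each barrier counted from the separated molecules. The saddle point stands at a 27.8 kcal/mol barrier in electronic energy above the separated molecules at ωB97M-V/def2-TZVP//B3LYP-D3(BJ)/def2-SVP in the gas phase. On this barrier, the blind forecast of 13.0 kcal/mol for the barrier in electronic energy above the separated molecules at ωB97M-V/def2-TZVP//B3LYP-D3(BJ)/def2-SVP in the gas phase came out 14.8 kcal/mol too low.

A chemist planning a reaction wants to see what the other kinds of energy do to that figure. Next comes a 28.8 kcal/mol barrier in electronic energy with zero-point energy above the separated molecules at ωB97M-V/def2-TZVP//B3LYP-D3(BJ)/def2-SVP in the gas phase. After that stands a 27.9 kcal/mol barrier in enthalpy above the separated molecules at ωB97M-V/def2-TZVP//B3LYP-D3(BJ)/def2-SVP in the gas phase. Alongside it, going from electronic energy to enthalpy at B3LYP-D3(BJ)/def2-SVP in the gas phase moves the barrier, counted from the separated molecules, by 0.1 kcal/mol, which counts as about the same. The free-energy figures open with a 39.2 kcal/mol barrier in free energy (harmonic, 1 atm) above the separated molecules at ωB97M-V/def2-TZVP//B3LYP-D3(BJ)/def2-SVP in the gas phase. Going from electronic energy to free energy (harmonic, 1 atm) at B3LYP-D3(BJ)/def2-SVP in the gas phase raises the barrier, counted from the separated molecules, by 11.4 kcal/mol.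

The treatment of low modes after Grimme gives each vibration an entropy between that of a harmonic oscillator and that of a free rotor, closer to the rotor the softer the vibration, while zero-point energy and enthalpy stay harmonic. That treatment gives a 39.4 kcal/mol barrier in free energy (low modes after Grimme, 1 atm) above the separated molecules at ωB97M-V/def2-TZVP//B3LYP-D3(BJ)/def2-SVP in the gas phase. A change of standard state brings a 37.3 kcal/mol barrier in free energy (harmonic, 1 M) above the separated molecules at ωB97M-V/def2-TZVP//B3LYP-D3(BJ)/def2-SVP in the gas phase. The same change with the low modes treated after Grimme brings a 37.5 kcal/mol barrier in free energy (low modes after Grimme, 1 M) above the separated molecules at ωB97M-V/def2-TZVP//B3LYP-D3(BJ)/def2-SVP in the gas phase.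

Then I keep the structures and swap the method. With the saddle point and the minima on both sides kept as optimised at B3LYP-D3(BJ)/def2-SVP, the barrier in electronic energy above the separated molecules in the gas phase comes to 23.3 kcal/mol at B3LYP-D3(BJ)/def2-SVP, 24.6 kcal/mol at M06-2X/6-31G(d), 24.3 kcal/mol at PBE0-D3(BJ)/def2-TZVP, 28.9 kcal/mol at ωB97X-D/def2-TZVP and 27.8 kcal/mol at ωB97M-V/def2-TZVP. In electronic energy in the gas phase, the change from B3LYP-D3(BJ)/def2-SVP to M06-2X/6-31G(d)//B3LYP-D3(BJ)/def2-SVP raises the barrier, counted from the separated molecules, by 1.3 kcal/mol. Likewise, in electronic energy in the gas phase, the change from B3LYP-D3(BJ)/def2-SVP to ωB97X-D/def2-TZVP//B3LYP-D3(BJ)/def2-SVP raises the barrier, counted from the separated molecules, by 5.6 kcal/mol.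

The step leads to the ring `CC(C)N1C=CN(C)N1C`. The path shows a reaction energy in electronic energy between the minima at the two ends of the path at ωB97M-V/def2-TZVP//B3LYP-D3(BJ)/def2-SVP in the gas phase that comes to -47.9 kcal/mol. It also shows a reaction energy in electronic energy between the minima at the two ends of the path at B3LYP-D3(BJ)/def2-SVP in the gas phase that comes to -46.7 kcal/mol. The two sides show a reaction energy in electronic energy between the separate, relaxed molecules of the two sides at ωB97M-V/def2-TZVP//B3LYP-D3(BJ)/def2-SVP in the gas phase that comes to -55.8 kcal/mol. As for the energy of the whole step, the blind forecast of -42.0 kcal/mol for the reaction energy in electronic energy between the separate, relaxed molecules of the two sides at ωB97M-V/def2-TZVP//B3LYP-D3(BJ)/def2-SVP in the gas phase came out 13.8 kcal/mol too high.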